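Start with the bonds that have to be made and broken, and read them off the labels in this reaction: `CC(C)/[CH:6]=[S+:4]/[O-:5].Fc1ccccc1[CH:7]=[CH2:8]>>CC(C)[C@@H:6]1[S:4][O:5][CH2:8][C@@H:7]1c1ccccc1F`. As drawn, from left to right, this step is a 1,3-dipolar cycloaddition of a sulfine (a thiocarbonyl oxide) to an alkene. Which bonds are they, then? Carbon C6 of the sulfine and carbon C7 of the alkene are joined by a new bond, C6-C7. Oxygen O5 and the end carbon C8 are joined by another new bond, O5-C8. No bond has to break outright: C6-S4 drops to a single bond, and C7-C8 drops to a single bond. What do you see at the reacting atoms of the sulfine? C6 carries one hydrogen and an isopropyl group, and it is doubly bonded to S4. S4 bears the formal positive charge and is singly bonded to O5, which bears the formal negative charge. And in the alkene? C8 is a methylene end with two hydrogens. C7 carries one hydrogen and a benzene ring, and that ring has a fluorine on the carbon next to the one bonded to C7. Now look at the product. You find a new saturated ring of five atoms, running S4, O5, C8, C7, C6, and the formal charges are gone. C6 bears the isopropyl group and C7 the fluorophenyl group, and each of these two carbons is drawn as a stereocentre. What stands between the two sides? At the saddle point the reacting atoms form a ring of five atoms, and the transition state is endo.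

Electronic energies in the gas phase, barriers from the separated molecules; both levels on geometries from B3LYP-D3(BJ)/def2-SVP. -13.2 kcal/mol: by so much this step's barrier moves from B3LYP/def2-SVP, 17.4 kcal/mol, to B3LYP-D3(BJ)/def2-SVP, 4.2 kcal/mol. The 423 steps of its class computed alike show -10.3 kcal/mol in the median for that change, eight of ten between -12.4 kcal/mol and -8.1 kcal/mol: this step lies under the lower end of that span. For a next step of this class computed alike: add the class's median to the barrier at B3LYP/def2-SVP and allow for 2.2 kcal/mol: so near the sum came to the barrier at B3LYP-D3(BJ)/def2-SVP in eight of ten or more of these steps. Held against this step: the sum, 7.1 kcal/mol, lies 2.9 kcal/mol from the barrier at B3LYP-D3(BJ)/def2-SVP, 4.2 kcal/mol: outside the allowance. A basis as small as def2-SVP describes oxidised sulfur poorly. On the same geometries the more reliable ωB97M-V/def2-TZVP gives this step a barrier of 16.1 kcal/mol.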